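Start with what is drawn. The azide `COC(=O)[N:3]=[N+:5]=[N-:9]` has an ester group on N3, and its chain runs N3, N5, N9, with N9 as the bare end. The alkene `CC(=O)N(C)[CH:4]=[CH2:7]` has a nitrogen bearing an acetyl group and a methyl group on C4, and C7 is a plain methylene end.

Two pairings are open. In the path named substituted carbon at terminal nitrogen, N3-C7 forms and N9-C4 forms: `COC(=O)[N:3]=[N+:5]=[N-:9].CC(=O)N(C)[CH:4]=[CH2:7]>>COC(=O)[N:3]1[N:5]=[N:9][C@H:4](N(C)C(C)=O)[CH2:7]1`. In the path named substituted carbon at substituted nitrogen, N3-C4 forms and N9-C7 forms: `COC(=O)[N:3]=[N+:5]=[N-:9].CC(=O)N(C)[CH:4]=[CH2:7]>>COC(=O)[N:3]1[N:5]=[N:9][CH2:7][C@@H:4]1N(C)C(C)=O`. Either way the drawn product has a five-membered ring, with N5 between N3 and N9.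

The forecaster reasoned that the ester group would pull density out of the azide. It expected the amide nitrogen to push density into the alkene. The forecaster thought that the filled orbital of the alkene would be largest on C7, and that the empty orbital of the azide would be largest on N9. It reasoned that matching these ends would pair C7 with N9 and leave C4 to bond to N3. The forecaster expected that the substituted carbon at substituted nitrogen path would have the lower barrier. It expected the rival path to work against the charge distribution. The forecaster judged that this electronic mismatch would set the size of the gap.

Unless the sentence names something else, read every energy as electronic energy at ωB97M-V/def2-TZVP on geometries from B3LYP-D3(BJ)/def2-SVP in the gas phase and every barrier as measured from the separated molecules. On the order of the two paths, the blind forecast that the substituted carbon at substituted nitrogen path would have the lower barrier holds: the barrier in electronic energy above the separated molecules at ωB97M-V/def2-TZVP//B3LYP-D3(BJ)/def2-SVP in the gas phase on the substituted carbon at terminal nitrogen path, 25.1 kcal/mol, is higher than that on the substituted carbon at substituted nitrogen path, 21.1 kcal/mol. The blind forecast of 3.5 kcal/mol for the gap by which the substituted carbon at substituted nitrogen path would lie below the other, both barriers taken in electronic energy above the separated molecules at ωB97M-V/def2-TZVP//B3LYP-D3(BJ)/def2-SVP in the gas phase, came out 0.5 kcal/mol too small, which counts as a hit.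

The substituted carbon at substituted nitrogen path is favoured over the substituted carbon at terminal nitrogen path, of the paths computed, and in the calculation the barrier in electronic energy above the separated molecules at ωB97M-V/def2-TZVP//B3LYP-D3(BJ)/def2-SVP in the gas phase of the substituted carbon at substituted nitrogen path lies 4.0 kcal/mol below that of the substituted carbon at terminal nitrogen path. Beside these stands a second pair of barriers: the barrier in electronic energy above the separated molecules at B3LYP-D3(BJ)/def2-SVP in the gas phase on the substituted carbon at terminal nitrogen path, 18.0 kcal/mol, is higher than that on the substituted carbon at substituted nitrogen path, 13.9 kcal/mol. For the two products, the reaction energy in electronic energy between the separate, relaxed molecules of the two sides at ωB97M-V/def2-TZVP//B3LYP-D3(BJ)/def2-SVP in the gas phase on the substituted carbon at terminal nitrogen path, -27.3 kcal/mol, is higher than that on the substituted carbon at substituted nitrogen path, -29.4 kcal/mol.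

Now the transition states. Both hold the same five reacting atoms in a ring. By bond order is meant the Wiberg bond order in the IAO basis, by charge the IAO charge, at B3LYP-D3(BJ)/def2-SVP. As for timing, the transition state is early in both paths. For the two new bonds on each path, the mean share of their change in bond order that the two forming bonds have made at the transition state of the substituted carbon at terminal nitrogen path, 36%, and that at the transition state of the substituted carbon at substituted nitrogen path, 34%, are about the same. Each path's own pair of bonds can also be set side by side: N3-C7 and N9-C4 are about equally far along at the transition state of the substituted carbon at terminal nitrogen path, whereas at the transition state of the substituted carbon at substituted nitrogen path, N3-C4 is less advanced than N9-C7. The number for this balance is the synchronicity: the synchronicity at the transition state of the substituted carbon at substituted nitrogen path, 0.76, is smaller than that at the transition state of the substituted carbon at terminal nitrogen path, 0.94.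

Next come the charges. For the alkene carbons the calculation has a charge of -0.24 e on C7 at the transition state of the substituted carbon at terminal nitrogen path, with a charge of -0.06 e on C4. The partner path has a charge of -0.29 e on C7 at the transition state of the substituted carbon at substituted nitrogen path, with a charge of 0.02 e on C4. On the azide end with the ester group, the charge on N3 at the transition state of the substituted carbon at substituted nitrogen path, -0.26 e, is more negative than that at the transition state of the substituted carbon at terminal nitrogen path, -0.20 e. On the bare end of the azide, the charge on N9 at the transition state of the substituted carbon at terminal nitrogen path, -0.16 e, is more negative than that at the transition state of the substituted carbon at substituted nitrogen path, -0.09 e.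

Does the charge on N9 at the transition state go along with the barrier?

In this pair the lower barrier in electronic energy above the separated molecules at ωB97M-V/def2-TZVP//B3LYP-D3(BJ)/def2-SVP in the gas phase goes with the less negative charge on N9 at the transition state.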